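In the reaction `CC[C:7](C)=[C:4]=O.C1C[CH:3]=[CH:6]1>>CC[C@:7]1(C)[C:4](=O)[C@@H:6]2CC[C@H:3]12`, the bonds to be made are C7-C3 and C4-C6, and no bond breaks: C7-C4 and C6-C3, both double as drawn, each drops to a single bond. As drawn, from left to right, this step is a [2+2] cycloaddition of a ketene with an alkene to a cyclobutanone. The ketene is `CC[C:7](C)=[C:4]=O`. Its central carbon, C4, carries no hydrogen and has two neighbours, the oxygen atom and C7, with a double bond to each. Its terminal carbon, C7, bears an ethyl group and a methyl group, so the two substituents on that end of the ketene differ and neither of them is hydrogen. The alkene is cyclobutene, `[CH:3]1=[CH:6]CC1`, a four-membered carbocycle. Its double bond joins C3 and C6, each of which bears one hydrogen atom and one ring methylene group; the two methylene groups are bonded to each other and close the ring. The labels aside, the two alkene carbons are alike as drawn, and the ring carries no substituent. Each alkene carbon acquires one partner from the ketene: C3 pairs with C7, and C6 pairs with C4. The product, `CC[C@:7]1(C)[C:4](=O)[C@@H:6]2CC[C@@H:3]21`, contains a new four-membered ring made of C7, C4, C6 and C3, a cyclobutanone whose carbonyl carbon is C4, with the oxygen atom still doubly bonded to it. This ring shares the C6-C3 bond with the original four-membered ring, which gives a fused bicyclic skeleton of six ring carbons. C7 now bears four carbon substituents: the ethyl group, the methyl group, C4 and C3. C7, C6 and C3 are drawn as stereocentres of defined configuration. B3LYP-D3(BJ)/def2-SVP, gas phase, for energies, geometries and harmonic frequencies alike; in this class two molecules meet at the saddle point, and both barriers count from the separated molecules. Added here is the change in zero-point energy, the energy that a molecule's vibrations keep even at absolute zero. This reaction's barrier: 14.9 kcal/mol in electronic energy, 16.2 kcal/mol with zero-point energy; the correction is +1.3 kcal/mol. 86 reactions of the class are counted: their median correction is +1.4 kcal/mol, and four of five run from +0.9 kcal/mol to +1.9 kcal/mol. Adding 1.4 kcal/mol to the electronic barrier of each of these reactions gave the one with zero-point energy to within 0.5 kcal/mol in at least four cases in five: the margin to keep. For this reaction the sum is 16.3 kcal/mol, the computed barrier 16.2 kcal/mol: a gap of 0.1 kcal/mol, inside the margin.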